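`[c:8]1([c:6]([Cl:9])ccc[c:1]1[Cl:3])-[c:5]1[c:10]2[O:4][C@@H](Cc2cc(F)[cH:2]1)CNC`

I begin at the groups beside C8-C5 in this molecule: `[c:8]1([c:6]([Cl:9])ccc[c:1]1[Cl:3])-[c:5]1[c:10]2[O:4][C@@H](Cc2cc(F)[cH:2]1)CNC`. Around C8-C5, C1 bears a chlorine, C6 bears a chlorine, C2 bears a hydrogen and C10 belongs to a fused ring. The step is a turn about the bond between two aromatic rings, by way of the flat form. I picture the rings passing through the plane and follow the edges. In the flat form C6 lines up with C2, and C1 with C10. I note the source of my numbers before I commit to anything. The origin of both energies and geometries is the neural network potential OrbMol v2.

The forecaster saw a biaryl with ortho groups at every position but one, and judged that the size of the chlorines held the rings near a right angle at the start. The forecaster reasoned that repulsion between the chlorine lone pairs and O4 pushed the same way, while conjugation across the bond was too weak to pull the rings toward flatness. With oxygen small and H2 smaller, the forecaster allowed for a slight departure from an exact right angle. In the flat form the forecaster took Cl3 squeezing past O4 as the worse contact, mistakenly picturing the fused ring as tilting O4 toward the incoming chlorine when that ring in fact pulls O4 back from it, and gave the fluorine beside C2 a little buttressing of H2. The forecaster expected splayed angles at C5 and C8, bending out of plane and a stretched central bond to relieve part of this. The other flat form looked nearly equivalent to the forecaster, and the remote amine chain looked unimportant. With a hydrogen on one ortho position, the forecaster settled on a substantial barrier, yet one below that of a fully ortho-substituted biaryl.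

Now I open the calculation. How does the turn run? The twist about C8-C5 is about 75° in the form it leaves, 7° in the transition state and about 70° in the form it reaches. I check the opening call. The forecast of 82° for the twist at the start was about 7° too wide. What do the atoms meet on the way through? Where C6 passes C2, Cl9···H2 closes to 2.24 Å in the transition structure. On the edge where C1 faces C10, the closest contact at the transition state is Cl3···O4 at 2.68 Å. What does the frame do? In the form it leaves C8-C5 is 1.48 Å, at the saddle point 1.51 Å, in the form it reaches 1.48 Å. The angle C1-C8-C5 is 121° in the form it leaves, 127° at the transition state and 121° in the form it reaches. What does the passage cost? Counting starts at the starting form, in gas-phase electronic energy, except where stated. I read a climb of 32.7 kcal/mol in electronic energy to the saddle point. One initial conformer underlies the barrier. I set the forecast beside this. For the barrier in electronic energy the forecast was 18.0 kcal/mol, 14.7 kcal/mol too low. The second minimum sits 1.1 kcal/mol above the first in electronic energy. I also write down a barrier of 31.6 kcal/mol in electronic energy for the way back. Thermal terms give a free energy barrier of 32.8 kcal/mol at 298 K (Grimme's treatment of low modes). The free energy of the step at 298 K comes to 0.7 kcal/mol. I add a note on the source. The potential was built to copy ωB97M-V in def2-TZVPD. One limit stays on my list. A second flat form, C6 beside C10, was left out.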